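In `COC(=O)[C@@]1(CO)C[C@H:5]2[N:8]=[N:1][C@@H:3]1[CH:9]=[N:6]2>>COC(=O)[C@@]1(CO)C[CH:5]=[N:6][CH:9]=[CH:3]1.[N:1]#[N:8]`, the bonds that have to break are C3-N1 and N8-C5. As drawn, from left to right, this step is a retro-Diels-Alder loss of dinitrogen from the bicyclic adduct of an azine and an alkene. The left side is one molecule, a bicycle with C3 and C5 as its bridgehead carbons. Three bridges of two atoms each join them. One bridge is N1 and N8, linked by a double bond, with N1 on C3 and N8 on C5. The second is C9 and N6, also linked by a double bond, with C9 on C3 and N6 on C5. The third is a pair of carbons: a methylene group on C5 and, on C3, a ring carbon that bears a methyl ester and a hydroxymethyl group. Each bridgehead carries one hydrogen. The right side is two molecules: dinitrogen, from N1 and N8, and a six-membered ring with N6 as its one nitrogen. That ring is built from the other two bridges, with C3 and C5 between them. No bond forms between atoms that were unbonded on the left. C3-C9 rises to a double bond, C5-N6 rises to a double bond, N6-C9 drops to a single bond, and N1-N8 rises to a triple bond. C3 and C5 are stereocentres on the left side; on the right side each is a doubly bonded carbon. The geometries come from B3LYP-D3(BJ)/def2-SVP and stay the same at both levels; a reaction energy is the difference between the separate, relaxed molecules of the two sides; the comparison is of electronic energies in the gas phase. At M06-2X/def2-TZVP this step's reaction energy is -35.7 kcal/mol; at ωB97M-V/def2-TZVP it is -33.7 kcal/mol; the shift is +2.0 kcal/mol. In this class, with 538 steps counted, the same change of level shifts the reaction energy by +2.1 kcal/mol in the median, by +1.8 kcal/mol to +2.5 kcal/mol in eight of ten; among those counted, this step lies inside that span. With a further step of this class in hand, the class's rule gives its reaction energy at ωB97M-V/def2-TZVP as the one at M06-2X/def2-TZVP plus 2.1 kcal/mol, allowing 0.4 kcal/mol, as far as that span reaches from the median; the margin tells how well the one level can stand in for the other in this class, not how accurate either is. For this step the rule yields -35.7 kcal/mol plus 2.1 kcal/mol, that is -33.6 kcal/mol, where ωB97M-V/def2-TZVP gives -33.7 kcal/mol; the difference, 0.1 kcal/mol, is inside the margin.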